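Two bonds have to be made in `Cc1ccc(/[CH:3]=[S+:7]/[O-:4])cc1.C[C:1]#[C:8]Br>>Cc1ccc([C@@H:3]2[S:7][O:4][C:1](C)=[C:8]2Br)cc1`: C3-C8 and O4-C1. C3 is the sulfine carbon that carries the aryl ring and one hydrogen. C8 is the alkyne carbon that carries bromine, and C1 is the alkyne carbon that carries the methyl group. S7 bears the positive formal charge and O4 the negative one; the product is drawn neutral, with S7 joined to C3 and O4. C3-S7 drops to a single bond. C8-C1 is drawn triple on the left and double on the right. Every atom of both molecules stands in the product, and C3, S7, O4, C1 and C8 make up a five-membered ring.

As drawn, from left to right, this step is a 1,3-dipolar cycloaddition of a sulfine (a thiocarbonyl oxide) to an alkyne.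

Three things are open. How high is the saddle point of this step? From which starting point is that height counted? How far does the number move when the energy is taken by another method on the same geometries?

Unless something else is named, an energy here is an electronic energy at ωB97M-V/def2-TZVP on geometries from B3LYP-D3(BJ)/def2-SVP in the gas phase, and a barrier is counted from the separated molecules. The climb to the saddle point comes out as an 18.0 kcal/mol barrier in electronic energy above the separated molecules at ωB97M-V/def2-TZVP//B3LYP-D3(BJ)/def2-SVP in the gas phase. The two partners also form a complex, a minimum at the reactant end of the path. From that minimum the climb to the same saddle point is a 23.7 kcal/mol barrier in electronic energy above the complex of the two partners at ωB97M-V/def2-TZVP//B3LYP-D3(BJ)/def2-SVP in the gas phase. How far apart do the two zeros lie on the level of the geometries themselves? Counted from the complex of the two partners the barrier in electronic energy at B3LYP-D3(BJ)/def2-SVP in the gas phase is 8.8 kcal/mol higher than counted from the separated molecules. Keep basis-set superposition in mind: with a double-zeta basis, partners that sit close use each other's basis functions, so the complex and the saddle point both come out a few kcal/mol too low relative to the separated molecules.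

Next comes the level of theory. The saddle point and the minima stay as they were optimised, and only the method for the energy changes. With the saddle point and the minima on both sides kept as optimised at B3LYP-D3(BJ)/def2-SVP, the barrier in electronic energy above the separated molecules in the gas phase comes to 8.5 kcal/mol at B3LYP-D3(BJ)/def2-SVP, 8.2 kcal/mol at B3LYP-D3(BJ)/6-31G(d), 19.7 kcal/mol at M06-2X/def2-TZVP and 18.0 kcal/mol at ωB97M-V/def2-TZVP. The first comparison keeps the functional: going from B3LYP-D3(BJ)/def2-SVP to B3LYP-D3(BJ)/6-31G(d)//B3LYP-D3(BJ)/def2-SVP, in electronic energy in the gas phase, moves the barrier, counted from the separated molecules, by 0.3 kcal/mol, which counts as about the same. The second changes it: going from B3LYP-D3(BJ)/def2-SVP to M06-2X/def2-TZVP//B3LYP-D3(BJ)/def2-SVP, in electronic energy in the gas phase, raises the barrier, counted from the separated molecules, by 11.2 kcal/mol.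

Where does the step lead? The path has a reaction energy in electronic energy between the minima at the two ends of the path at ωB97M-V/def2-TZVP//B3LYP-D3(BJ)/def2-SVP in the gas phase that comes to -52.0 kcal/mol. The same path has a reaction energy in electronic energy between the minima at the two ends of the path at B3LYP-D3(BJ)/def2-SVP in the gas phase that comes to -57.6 kcal/mol.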